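What the forecaster could see: the structures, the bonds that change, the level, the medium and the questions asked. What it could not see: any number from the calculation.

The step as drawn is `CO[C@:1]12[CH:7]=[CH:6][C@H:8]([O:10][C:9]1=O)[CH:5]=[C:3]2C(F)(F)F>>CO[c:1]1[cH:7][cH:6][cH:8][cH:5][c:3]1C(F)(F)F.O=[C:9]=[O:10]`. The step drawn here, read from left to right, is a retro-Diels-Alder loss of carbon dioxide from the bicyclic adduct of a 2-pyrone and an alkyne.

Reading the drawing: the six-membered ring runs C1, C7, C6, C8, C5, C3, with double bonds between C7 and C6 and between C3 and C5. A bridge of C9, which bears the carbonyl oxygen, and O10 joins C1 to C8 across that ring. C1 carries the methoxy group, C3 the trifluoromethyl group and C8 a hydrogen. C1-C9 and C8-O10 break; the bridge leaves as `O=C=O` and the ring remains as `COc1ccccc1C(F)(F)F`.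

The forecaster reasoned that the new aromatic ring would lower the cost of the step. It reasoned that the methoxy group would help the cleavage of the carbon-carbon bond. The forecaster guessed a figure for the electronic barrier on those two points.

The forecaster expected the two bonds to break unevenly. It reasoned that the methoxy group could donate into a positive charge developing at C1 as C1-C9 lengthened. It reasoned that the carboxyl fragment would accept the electron pair. The forecaster thought the trifluoromethyl group on C3 would pull the other way, but it judged the oxygen on C1 to be the stronger influence. It assumed that C8 would build charge only through the ring. The forecaster concluded that C1-C9 would be stretched the more at the saddle point, and that C8-O10 would stay the shorter of the two. The forecaster pictured the transition state as central.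

Now the calculation, beginning with the two breaking bonds. The optimised reactant has a C1-C9 distance of 1.57 Å at the reactant end of the path and a C8-O10 distance of 1.46 Å. The saddle point has a C1-C9 distance of 1.82 Å at the transition state. The forecast of 2.25 Å for C1-C9 was 0.43 Å too long. For the carbon-oxygen bond, the same structure has a C8-O10 distance of 1.84 Å. The forecast of 1.95 Å for C8-O10 was 0.11 Å too long, which counts as a hit.

Next, the bonding. The bond orders are of Wiberg's kind, in the IAO basis and the charges are IAO charges, at B3LYP-D3(BJ)/def2-SVP. The two breaking bonds carry a bond order of 0.57 for C1-C9 at the transition state and a bond order of 0.50 for C8-O10. In the ring, the two drawn double bonds have a bond order of 1.71 for C7-C6 and a bond order of 1.69 for C3-C5. The ring bonds from C1 have a bond order of 1.08 for C1-C7 and a bond order of 1.05 for C1-C3. The ring bonds from C8 have a bond order of 1.15 for C6-C8 and a bond order of 1.14 for C8-C5. The bridge shows a bond order of 1.39 for O10-C9.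

How far have the breaking bonds come? C1-C9 has covered 34% of the way to its product bond order, and C8-O10 has covered 44% of the way to its product bond order. The forecast that C1-C9 would be stretched the more does not hold: C8-O10 has lengthened more and is further along in bond order. On average the two breaking bonds stand at 39% of their change in bond order. On the position along the path, the blind forecast that the transition state would be central does not hold: the saddle point is early. The path has a single stage.

Now the energies. Barriers are counted from the minimum at the reactant end of the path; unless something else is named they are given in electronic energy, in the gas phase, at ωB97M-V/def2-TZVP//B3LYP-D3(BJ)/def2-SVP. Between the two ends the calculation has a -54.8 kcal/mol reaction energy in electronic energy between the minima at the two ends of the path at ωB97M-V/def2-TZVP//B3LYP-D3(BJ)/def2-SVP in the gas phase. The climb to the saddle point comes out as a 17.9 kcal/mol barrier in electronic energy above the minimum at the reactant end of the path at ωB97M-V/def2-TZVP//B3LYP-D3(BJ)/def2-SVP in the gas phase. The blind forecast of 27.0 kcal/mol for the barrier in electronic energy above the minimum at the reactant end of the path at ωB97M-V/def2-TZVP//B3LYP-D3(BJ)/def2-SVP in the gas phase was 9.1 kcal/mol too high.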